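Start with what sits on the reacting atoms in `Cl/[CH:1]=[CH:8]\[CH:7]=[CH2:6].C[C:4]#[C:5]C#N>>C[C:4]1=[C:5](C#N)[CH2:6][CH:7]=[CH:8][C@@H:1]1Cl`: C1 carries a chlorine and one hydrogen, C6 is a methylene end, C4 carries a methyl group, and C5 carries a cyano group.

As drawn, from left to right, this step is a Diels-Alder reaction with an alkyne as the dienophile.

The left side holds two open-chain molecules. One is a chlorinated diene, a chain of four carbons running C1, C8, C7, C6, with double bonds at C8-C1 and C6-C7 and a single bond at C7-C8. The other is a nitrile of four carbons in a row, whose C5-C4 triple bond joins the methyl-bearing carbon to the cyano-bearing carbon. The right side holds one molecule, a chlorinated cyclohexadiene whose ring of six carbons runs C1, C4, C5, C6, C7, C8. Two bonds are new: C1-C4 forms between the chlorine-bearing carbon and the methyl-bearing carbon, and C6-C5 forms between the methylene end and the cyano-bearing carbon. C8-C1 drops to a single bond, and C6-C7 drops to a single bond. C7-C8 rises to a double bond. C5-C4, triple in the nitrile, is a double bond in the ring. C1 is a stereocentre in the product, drawn as one configuration.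

By reaction energy is meant the difference between the separate, relaxed molecules of the two sides; the comparison is of electronic energies in the gas phase; the two levels differ in how the energy is computed, not in the structures: the geometries are those of B3LYP-D3(BJ)/def2-SVP.

This step's reaction energy reads -62.2 kcal/mol at B3LYP-D3(BJ)/def2-SVP and -56.3 kcal/mol at B3LYP-D3(BJ)/def2-TZVP, a shift of +5.9 kcal/mol.

Within the class, over 393 counted steps, the shift has its median at +7.1 kcal/mol; +5.3 kcal/mol to +9.3 kcal/mol holds eight of ten; this step is not among those counted; it lies inside that span.

Given a further step of the class, add 7.1 kcal/mol to the value at B3LYP-D3(BJ)/def2-SVP, and the result estimates that step's reaction energy at B3LYP-D3(BJ)/def2-TZVP, give or take 2.2 kcal/mol, that span's farthest reach from its median; the margin is on the shift between the two levels alone, not on how accurate either level is.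

On this step: -62.2 kcal/mol plus 7.1 kcal/mol gives -55.1 kcal/mol; the value computed at B3LYP-D3(BJ)/def2-TZVP is -56.3 kcal/mol; the two values lie 1.2 kcal/mol apart, inside the margin; the rule aside, 5.9 kcal/mol separates the value at B3LYP-D3(BJ)/def2-SVP from the value at B3LYP-D3(BJ)/def2-TZVP.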